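Which bonds change in the step `C[c:1]1[c:4](O)o[cH:3][cH:6]1>>C[C:1]1=[CH:6][CH:3]2O[C:4]21O`, what does it build from its ring, and how high is its barrier? A methyl group sits on C1 and a hydroxyl group on the neighbouring C4 of `C[c:1]1[cH:6][cH:3]o[c:4]1O`, and C3 and C6 each carry one hydrogen. The ring is a furan of four carbons and one oxygen, and that oxygen is bonded to C3 and to C4. A class here gathers steps in which the same bonds change; in this step a carbon-carbon bond forms, an aromatic carbon-carbon bond becomes a double bond, two aromatic carbon-carbon bonds become single bonds and two aromatic carbon-oxygen bonds become single bonds; its fellow members are steps that start from one molecule, from a public data set, recomputed here. Membership goes by the changing bonds and by which of them share an atom, not by what else the molecule bears; the largest member has 10 non-hydrogen atoms. The reactant and the product are isomers, and the step is a ring closure within one molecule. The new bond joins the two carbons that flank the ring oxygen: C4-C3 forms across the ring. C4-C1 drops to a single bond. C3-C6 drops to a single bond. C1-C6 rises to a double bond. The product `C[C:1]1=[CH:6][CH:3]2O[C:4]12O` holds two new rings fused at C3 and C4: a four-membered carbon ring of C1, C6, C3 and C4 with its double bond between C1 and C6, and a three-membered ring of C3, C4 and the oxygen. C4 now bears the hydroxyl group, the oxygen and two ring carbons, and C3 bears its hydrogen, the oxygen and two ring carbons, while C1 with its methyl group and C6 with its hydrogen are the ends of the double bond. Counted from the minimum at the reactant end of the path: electronic energies, gas phase, geometries from B3LYP-D3(BJ)/def2-SVP throughout. At B3LYP-D3(BJ)/def2-SVP this step's barrier is 94.0 kcal/mol, at ωB97M-V/def2-TZVP 91.1 kcal/mol: a move by -2.9 kcal/mol. That move has a median of -2.3 kcal/mol in its class (61 steps computed alike) and runs from -3.2 kcal/mol to -1.2 kcal/mol in eight of ten: this step lies inside that span. For a next step of this class computed alike, add the class's median to its barrier at B3LYP-D3(BJ)/def2-SVP and allow 1.1 kcal/mol either way for the barrier at ωB97M-V/def2-TZVP: of the steps counted, eight of ten or more bear that out. With nothing added this step's barriers at B3LYP-D3(BJ)/def2-SVP and at ωB97M-V/def2-TZVP lie 2.9 kcal/mol apart; the class's median added gives a sum of 91.7 kcal/mol, 0.6 kcal/mol away: within the allowance. This step is one of the 61 steps counted.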